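`C/[C:5](c1ccc([N+](=O)[O-])cc1)=[S+:2]\[O-:1].FC(F)(F)[C:3]#[C:9]C(F)(F)F`

The exam question is how the step below runs from its reactant end to its product end, where its transition state lies and how high its barrier is.

The bonds change in a ring of five atoms, C5, S2, O1, C9 and C3, in the reaction `C/[C:5](c1ccc([N+](=O)[O-])cc1)=[S+:2]\[O-:1].FC(F)(F)[C:3]#[C:9]C(F)(F)F>>C[C@:5]1(c2ccc([N+](=O)[O-])cc2)[S:2][O:1][C:9](C(F)(F)F)=[C:3]1C(F)(F)F`. The step drawn here, read from left to right, is a 1,3-dipolar cycloaddition of a sulfine (a thiocarbonyl oxide) to an alkyne.

The sulfine `C/[C:5](=[S+:2]\[O-:1])c1ccc([N+](=O)[O-])cc1` carries a methyl group and a nitrophenyl group on C5. C5 is doubly bonded to S2. S2 bears the formal positive charge and is singly bonded to O1, which bears the formal negative charge. The chain C5, S2, O1 thus has C5 and O1 as its two ends. The alkyne `FC(F)(F)[C:3]#[C:9]C(F)(F)F` has a triple bond between C3 and C9, and each of these two carbons bears a trifluoromethyl group.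

In the product `C[C@:5]1(c2ccc([N+](=O)[O-])cc2)[S:2][O:1][C:9](C(F)(F)F)=[C:3]1C(F)(F)F` the ring is closed. C5 is bonded to C3 and O1 is bonded to C9, so two bonds form, C5-C3 and O1-C9. C5-S2 drops to a single bond, and C3-C9 drops to a double bond. C5 now holds the methyl group, the nitrophenyl group, S2 and C3, and the product as drawn has no formal charge on S2 or O1.

The path can now be read. Unless something else is named, an energy here is an electronic energy at B3LYP-D3(BJ)/def2-SVP in the gas phase, and a barrier is counted from the complex of the two partners. By bond order is meant the Wiberg bond order in the IAO basis. The atoms to watch are the pairs C5 and C3, O1 and C9. 2% into the stretch of the path in which the bonds change, the electronic energy at B3LYP-D3(BJ)/def2-SVP in the gas phase stands at 8.5 kcal/mol above the complex of the two partners; C5-C3 is 2.80 Å long (bond order 0.04), O1-C9 is 2.44 Å long (0.08).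

Where does the transition state lie? The transition state lies at 40% of the stretch of the path in which the bonds change. Judged by how far the bond changes have come, the transition state is early.

How high is the barrier? The climb comes out as a barrier of 14.7 kcal/mol in electronic energy above the complex of the two partners at B3LYP-D3(BJ)/def2-SVP in the gas phase, beside a barrier of 20.9 kcal/mol in electronic energy above the complex of the two partners at ωB97M-V/def2-TZVP//B3LYP-D3(BJ)/def2-SVP in the gas phase.

How many stages does the path have? The path has a single stage.

Do C5-C3 and O1-C9 change together or one after the other? C5-C3 reaches half of its change at 57% of the stretch of the path in which the bonds change, and O1-C9 reaches half of its change at 51% of that stretch.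

The same pairs, C5 with C3 and O1 with C9, are the ones to read once more. 97% into the stretch of the path in which the bonds change, the electronic energy at B3LYP-D3(BJ)/def2-SVP in the gas phase stands at 30.8 kcal/mol below the complex of the two partners; C5-C3 is 1.66 Å long (bond order 0.92), O1-C9 is 1.37 Å long (1.06). At 97% of that stretch the path is not yet at its end: the energy there lies 22.1 kcal/mol above the minimum at the product end of the path. The step has a -52.9 kcal/mol reaction energy in electronic energy between the minima at the two ends of the path at B3LYP-D3(BJ)/def2-SVP in the gas phase. The def2-SVP basis is too small for the bonds of oxidised sulfur. With the geometries unchanged, a better level, ωB97M-V/def2-TZVP, gives this step a reaction energy of -47.5 kcal/mol.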